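In `CCOc1cc[c:4]([O:6][C:5](C)=[S:2])cc1>>CCOc1cc[c:4]([S:2][C:5](C)=[O:6])cc1`, the bond to be made is C4-S2 and the bond to be broken is C4-O6. C4 is a carbon of the benzene ring: on the left of the arrow it carries O6, on the right it carries S2. Both O6 and S2 stay on C5, and C5 keeps its methyl group. In the same step C5-S2 drops to a single bond, and O6-C5 rises to a double bond. The ethoxy group across the ring is drawn alike on both sides.

The step drawn here, read from left to right, is a 1,3 shift of an aryl group from oxygen to sulfur in O-aryl thiono compounds.

Between the two minima lies a saddle point, where the aryl group passes from O6 to S2. This saddle point and the minima on both sides were optimised at B3LYP-D3(BJ)/def2-SVP, the geometry's own level. Every other level here is a single point on those structures.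

Three such levels stand beside it: B3LYP/6-31G(d), ωB97X-D/def2-SVP and ωB97M-V/def2-TZVP. What does going to each of them do to the barrier? How high is the barrier at each level? And what energy separates reactant and product at each? What follows is electronic energy at B3LYP-D3(BJ)/def2-SVP in the gas phase, with each barrier counted from the reactant at its lowest located minimum, wherever nothing else is named.

The shifts come first. For this saddle point, in electronic energy in the gas phase, the change from B3LYP-D3(BJ)/def2-SVP to B3LYP/6-31G(d)//B3LYP-D3(BJ)/def2-SVP moves the barrier, counted from the reactant at its lowest located minimum, by 0.1 kcal/mol: the two values count as about the same.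

On the same structures, in electronic energy in the gas phase, the change from B3LYP-D3(BJ)/def2-SVP to ωB97X-D/def2-SVP//B3LYP-D3(BJ)/def2-SVP raises the barrier, counted from the reactant at its lowest located minimum, by 4.7 kcal/mol.

For the aryl shift from O6 to S2, in electronic energy in the gas phase, the change from B3LYP-D3(BJ)/def2-SVP to ωB97M-V/def2-TZVP//B3LYP-D3(BJ)/def2-SVP raises the barrier, counted from the reactant at its lowest located minimum, by 2.4 kcal/mol.

How high, then, does the saddle point stand at each level? The starting value is a barrier of 43.9 kcal/mol above the reactant at its lowest located minimum, in electronic energy at B3LYP-D3(BJ)/def2-SVP in the gas phase. Beside it the first single point places a barrier of 43.8 kcal/mol above the reactant at its lowest located minimum, in electronic energy at B3LYP/6-31G(d)//B3LYP-D3(BJ)/def2-SVP in the gas phase. The second single point gives a barrier of 48.6 kcal/mol above the reactant at its lowest located minimum, in electronic energy at ωB97X-D/def2-SVP//B3LYP-D3(BJ)/def2-SVP in the gas phase. The third yields a barrier of 46.3 kcal/mol above the reactant at its lowest located minimum, in electronic energy at ωB97M-V/def2-TZVP//B3LYP-D3(BJ)/def2-SVP in the gas phase.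

The product side remains. There C4 is bonded to S2, and C5 carries its double bond to O6. What separates this structure from the reactant, taking the levels in the same order? The calculation assigns the step a reaction energy of -11.7 kcal/mol between the reactant and the product, each at its lowest located minimum, in electronic energy at B3LYP-D3(BJ)/def2-SVP in the gas phase. The first single point has a reaction energy of -10.6 kcal/mol between the reactant and the product, each at its lowest located minimum, in electronic energy at B3LYP/6-31G(d)//B3LYP-D3(BJ)/def2-SVP in the gas phase. The second single point comes to a reaction energy of -11.2 kcal/mol between the reactant and the product, each at its lowest located minimum, in electronic energy at ωB97X-D/def2-SVP//B3LYP-D3(BJ)/def2-SVP in the gas phase. The third closes with a reaction energy of -13.0 kcal/mol between the reactant and the product, each at its lowest located minimum, in electronic energy at ωB97M-V/def2-TZVP//B3LYP-D3(BJ)/def2-SVP in the gas phase.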